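`CC[O:1][C:4]1(COC(C)C)[N:9]=[N:7]1`

How high is the barrier of this step with its three-membered ring, and what should I allow for on a next step of its class?

Begin at the reacting carbon, C4, in the reaction as drawn: `CC[O:1][C:4]1(COC(C)C)[N:9]=[N:7]1>>CC[O:1][C:4]COC(C)C.[N:9]#[N:7]`. The step drawn here, read from left to right, is a loss of dinitrogen from a diazirine to a carbene. C4 carries two groups outside the ring. One is an ethoxy group, bonded through O1. The other is a methylene carbon that bears an isopropoxy group. The reactant has a three-membered ring. Beside C4 the ring holds N9 and N7, which are joined to each other by a double bond and carry nothing else. Each of these nitrogens has one bond to C4, and those two bonds, C4-N9 and C4-N7, are the ones that break. On the right of the arrow, N9 and N7 stand apart as free dinitrogen with a triple bond between them, and C4 is a carbene carbon that bears only O1 and the methylene carbon.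

Electronic energies in the gas phase, barriers from the reactant at its lowest located minimum; both levels on geometries from B3LYP-D3(BJ)/def2-SVP. This step's barrier is 25.1 kcal/mol at B3LYP-D3(BJ)/def2-SVP and 21.7 kcal/mol at B3LYP-D3(BJ)/def2-TZVP: it moves by -3.4 kcal/mol. The moves of 106 steps computed alike in its class have the median -4.2 kcal/mol; eight of ten moves range from -5.3 kcal/mol to -3.4 kcal/mol: this step lies at the upper edge of that span. For a next step computed alike expect the barrier at B3LYP-D3(BJ)/def2-TZVP within 1.1 kcal/mol of its barrier at B3LYP-D3(BJ)/def2-SVP plus the class's median: in eight of ten cases or more a counted step stayed within the allowance. Taken as it is, this step's barrier at B3LYP-D3(BJ)/def2-SVP misses the one at B3LYP-D3(BJ)/def2-TZVP by 3.4 kcal/mol; with the median added it reads 20.9 kcal/mol and misses by 0.8 kcal/mol: within the allowance. This step is itself among the 106 steps counted.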